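`C[C@@H:3]1[N:1]=[N:8][CH2:5][CH:6]=[C:7]1Oc1ccccc1`

Start with what sits around the reacting atoms. C3 carries a methyl group and is bonded to N1 and to C7. C7 carries a phenoxy group and is joined by a double bond to C6. C5 is a methylene end, bonded to C6 and to N8, and the double bond between N1 and N8 closes the six-membered ring.

The step as drawn is `C[C@@H:3]1[N:1]=[N:8][CH2:5][CH:6]=[C:7]1Oc1ccccc1>>C/[CH:3]=[C:7](/Oc1ccccc1)[CH:6]=[CH2:5].[N:1]#[N:8]`.

The step drawn here, read from left to right, is a retro-Diels-Alder loss of dinitrogen from a 3,6-dihydropyridazine to a diene.

On paper, C3-N1 and C5-N8 break and the two nitrogens leave as dinitrogen. C3-C7 and C6-C5 rise to double bonds, while C7-C6 drops to a single bond.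

The forecaster expected the methyl group on C3 and the phenoxy group on C7 to help the step along. It reasoned that these groups should ease the barrier. The forecaster also reasoned that the triple bond of dinitrogen and the new conjugated diene would more than repay the bonds lost, so the step should release a great deal of energy.

Now for the height of the climb. The level is ωB97M-V/def2-TZVP//B3LYP-D3(BJ)/def2-SVP in the gas phase and the energies are given in electronic energy, unless something else is named; a barrier is counted from the reactant at its lowest located minimum. For this saddle point the calculation finds a barrier in electronic energy above the reactant at its lowest located minimum at ωB97M-V/def2-TZVP//B3LYP-D3(BJ)/def2-SVP in the gas phase that comes to 16.3 kcal/mol. The blind forecast of 26.0 kcal/mol for the barrier in electronic energy above the reactant at its lowest located minimum at ωB97M-V/def2-TZVP//B3LYP-D3(BJ)/def2-SVP in the gas phase lies 9.7 kcal/mol over the calculated value.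

That figure is bare electronic energy, and the same saddle point can be read in other kinds of energy. The first correction brings a barrier in electronic energy with zero-point energy above the reactant at its lowest located minimum at ωB97M-V/def2-TZVP//B3LYP-D3(BJ)/def2-SVP in the gas phase that comes to 14.2 kcal/mol. Next comes a barrier in enthalpy above the reactant at its lowest located minimum at ωB97M-V/def2-TZVP//B3LYP-D3(BJ)/def2-SVP in the gas phase that comes to 14.3 kcal/mol. The step after that yields a barrier in free energy (harmonic, 1 atm) above the reactant at its lowest located minimum at ωB97M-V/def2-TZVP//B3LYP-D3(BJ)/def2-SVP in the gas phase that comes to 14.8 kcal/mol.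

The treatment of low modes after Grimme gives each vibration an entropy between that of a harmonic oscillator and that of a free rotor, closer to the rotor the softer the vibration, while zero-point energy and enthalpy stay harmonic. Applied here, it gives a barrier in free energy (low modes after Grimme, 1 atm) above the reactant at its lowest located minimum at ωB97M-V/def2-TZVP//B3LYP-D3(BJ)/def2-SVP in the gas phase that comes to 14.3 kcal/mol. Changing the standard state leads to a barrier in free energy (harmonic, 1 M) above the reactant at its lowest located minimum at ωB97M-V/def2-TZVP//B3LYP-D3(BJ)/def2-SVP in the gas phase that comes to 14.8 kcal/mol, and with the soft modes treated as above there is a barrier in free energy (low modes after Grimme, 1 M) above the reactant at its lowest located minimum at ωB97M-V/def2-TZVP//B3LYP-D3(BJ)/def2-SVP in the gas phase that comes to 14.3 kcal/mol.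

Now keep the geometries and change the method. With the saddle point and the minima on both sides kept as optimised at B3LYP-D3(BJ)/def2-SVP, the barrier in electronic energy above the reactant at its lowest located minimum in the gas phase comes to 12.3 kcal/mol at B3LYP-D3(BJ)/def2-SVP, 11.9 kcal/mol at B3LYP/6-31G(d), 10.6 kcal/mol at B3LYP-D3(BJ)/def2-TZVP, 15.1 kcal/mol at M06-2X/def2-TZVP and 16.3 kcal/mol at ωB97M-V/def2-TZVP. Each of these can be set against the level of the geometry itself. To start, in electronic energy in the gas phase, the change from B3LYP-D3(BJ)/def2-SVP to B3LYP/6-31G(d)//B3LYP-D3(BJ)/def2-SVP moves the barrier, counted from the reactant at its lowest located minimum, by 0.4 kcal/mol, which counts as about the same. Next, in electronic energy in the gas phase, the change from B3LYP-D3(BJ)/def2-SVP to B3LYP-D3(BJ)/def2-TZVP//B3LYP-D3(BJ)/def2-SVP lowers the barrier, counted from the reactant at its lowest located minimum, by 1.6 kcal/mol. Finally, in electronic energy in the gas phase, the change from B3LYP-D3(BJ)/def2-SVP to M06-2X/def2-TZVP//B3LYP-D3(BJ)/def2-SVP raises the barrier, counted from the reactant at its lowest located minimum, by 2.9 kcal/mol.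

The medium comes last, with two continuum models for each of two solvents. To begin, going from the gas phase to a conductor-like polarizable continuum model of acetonitrile at B3LYP-D3(BJ)/def2-SVP, in electronic energy, raises the barrier, counted from the reactant at its lowest located minimum, by 1.7 kcal/mol. Next, going from the gas phase to the SMD (solvation model based on density) continuum model of acetonitrile at B3LYP-D3(BJ)/def2-SVP, in electronic energy, raises the barrier, counted from the reactant at its lowest located minimum, by 2.3 kcal/mol. Then, going from the gas phase to a conductor-like polarizable continuum model of toluene at B3LYP-D3(BJ)/def2-SVP, in electronic energy, moves the barrier, counted from the reactant at its lowest located minimum, by 1.0 kcal/mol, which counts as about the same. And going from the gas phase to the SMD (solvation model based on density) continuum model of toluene at B3LYP-D3(BJ)/def2-SVP, in electronic energy, raises the barrier, counted from the reactant at its lowest located minimum, by 1.5 kcal/mol.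

Where does the step lead? The geometry's own level has a reaction energy in electronic energy between the minima at the two ends of the path at B3LYP-D3(BJ)/def2-SVP in the gas phase that comes to -32.3 kcal/mol. The path ends with a reaction energy in electronic energy between the minima at the two ends of the path at ωB97M-V/def2-TZVP//B3LYP-D3(BJ)/def2-SVP in the gas phase that comes to -36.5 kcal/mol. The separated products give a reaction energy in electronic energy between the separate, relaxed molecules of the two sides at ωB97M-V/def2-TZVP//B3LYP-D3(BJ)/def2-SVP in the gas phase that comes to -35.9 kcal/mol. The blind forecast of -43.0 kcal/mol for the reaction energy in electronic energy between the separate, relaxed molecules of the two sides at ωB97M-V/def2-TZVP//B3LYP-D3(BJ)/def2-SVP in the gas phase lies 7.1 kcal/mol under the calculated value.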